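`Cl/[CH:8]=[CH:3]/[CH:9]=[CH2:2].O=C/[CH:7]=[CH:5]/C(F)(F)F`

Six carbon atoms make up the ring in which the bonds change at the saddle point: C2, C9, C3 and C8 from the diene, C5 and C7 from the alkene. The diene is `Cl/[CH:8]=[CH:3]/[CH:9]=[CH2:2]`, with chlorine on C8 and a plain methylene end at C2. Its partner is `O=C/[CH:7]=[CH:5]/C(F)(F)F`, where C7 carries the aldehyde group and C5 the trifluoromethyl group. Reading across to the product `O=C[C@H:7]1[CH2:2][CH:9]=[CH:3][C@H:8](Cl)[C@@H:5]1C(F)(F)F`, two new bonds appear: C2-C7 forms and C8-C5 forms. Inside the old diene, C2-C9 drops to a single bond, C3-C8 drops to a single bond, and C9-C3 rises to a double bond. In the alkene, C7-C5 drops to a single bond. The product is a cyclohexene bearing three neighbouring substituents. The diene reacts in its s-cis shape, and the approach located is the exo one.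

For anyone planning around this step, the questions are practical ones. How high is the barrier? How does the answer depend on the level chosen for the energy? All structures, the saddle point and the minima on both sides, were optimised at B3LYP-D3(BJ)/def2-SVP; every other level is a single energy evaluation on those structures. A word on conventions: energies are given in electronic energy at B3LYP-D3(BJ)/def2-SVP in the gas phase, unless something else is named, and a barrier is counted from the separated molecules.

At the geometry's own level the calculation finds a barrier of 9.0 kcal/mol in electronic energy above the separated molecules at B3LYP-D3(BJ)/def2-SVP in the gas phase. The step comes with a -46.7 kcal/mol reaction energy in electronic energy between the separate, relaxed molecules of the two sides at B3LYP-D3(BJ)/def2-SVP in the gas phase.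

What do the other levels give? Starting with the nearest relative by name, the result is a barrier of 9.2 kcal/mol in electronic energy above the separated molecules at B3LYP-D3(BJ)/6-31G(d)//B3LYP-D3(BJ)/def2-SVP in the gas phase. Against the geometry's own level, in electronic energy in the gas phase, the change from B3LYP-D3(BJ)/def2-SVP to B3LYP-D3(BJ)/6-31G(d)//B3LYP-D3(BJ)/def2-SVP moves the barrier, counted from the separated molecules, by 0.1 kcal/mol, which counts as about the same.

Next by name stands a barrier of 20.9 kcal/mol in electronic energy above the separated molecules at B3LYP/6-31G(d)//B3LYP-D3(BJ)/def2-SVP in the gas phase. Here, in electronic energy in the gas phase, the change from B3LYP-D3(BJ)/def2-SVP to B3LYP/6-31G(d)//B3LYP-D3(BJ)/def2-SVP raises the barrier, counted from the separated molecules, by 11.9 kcal/mol. Its companion figure is a -35.4 kcal/mol reaction energy in electronic energy between the separate, relaxed molecules of the two sides at B3LYP/6-31G(d)//B3LYP-D3(BJ)/def2-SVP in the gas phase.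

Turning to another family, the same structures yield a barrier of 11.2 kcal/mol in electronic energy above the separated molecules at M06-2X/6-31G(d)//B3LYP-D3(BJ)/def2-SVP in the gas phase. For this one, in electronic energy in the gas phase, the change from B3LYP-D3(BJ)/def2-SVP to M06-2X/6-31G(d)//B3LYP-D3(BJ)/def2-SVP raises the barrier, counted from the separated molecules, by 2.2 kcal/mol.

Two levels remain. For the one, in electronic energy in the gas phase, the change from B3LYP-D3(BJ)/def2-SVP to PBE0-D3(BJ)/def2-TZVP//B3LYP-D3(BJ)/def2-SVP raises the barrier, counted from the separated molecules, by 3.3 kcal/mol. For the other, in electronic energy in the gas phase, the change from B3LYP-D3(BJ)/def2-SVP to ωB97X-D/6-311+G(d,p)//B3LYP-D3(BJ)/def2-SVP raises the barrier, counted from the separated molecules, by 7.8 kcal/mol.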